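On seeing the structures, the forecaster reasoned that everything here should happen in a single event. Let us write those structures on the board, so that we all look at the same thing: `Fc1cccc[c:7]1[C:9](=[O:5])[N-:4][Cl:1]>>Fc1cccc[c:7]1[N:4]=[C:9]=[O:5].[Cl-:1]`. As drawn, from left to right, this step is a Hofmann rearrangement of an N-haloamide anion to an isocyanate and a halide ion. We read the drawing slowly. On the left, the ring carbon C7 is bonded to the carbonyl carbon C9, and C9 is bonded to O5 and to N4. N4 carries the chlorine and the formal negative charge. On the right, C7 is bonded to N4, and N4, C9 and O5 stand in a cumulated chain, with chloride set free. So C7-N4 forms, C7-C9 breaks, N4-Cl1 breaks, and C9-N4 rises to a double bond. A fluorine sits on the ring carbon next to C7.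

Now we follow the forecaster's reasoning. The forecaster reasoned that the negatively charged N4 would push out chloride as C7 slid across from C9. It concluded that the three bond changes would run together. The forecaster argued that an aryl group should migrate well because C7 could bridge C9 and N4. The neighbouring fluorine should make the ring a little less nucleophilic toward nitrogen, and it should raise the barrier slightly over that of a plain phenyl group. The forecaster mistakenly assumed that O5 would take up negative charge as C9 turned into the linear isocyanate carbon; in fact O5 already shares the anion's charge and gives it up as the neutral isocyanate forms. The forecaster inferred a barrier that would let the step run near or somewhat above room temperature.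

For the geometry, the forecaster reasoned that the departure of chloride would start the process, so N4-Cl1 should be well extended at the saddle point. The forecaster expected C7-C9 to be only partly broken, with C7 already leaning toward N4. The forecaster pictured an advanced departure of the leaving group and a migration part way along, and it concluded that the transition state would sit midway between the two ends.

Now we turn to the calculation and take one question at a time. At the reactant end of the path we have an N4-Cl1 distance of 1.81 Å at the reactant end of the path and a C7-C9 distance of 1.52 Å. The saddle point has a single imaginary frequency of 458i cm-1, and the path runs in one stage.

Let us look at the carbon-carbon bond that has to break. The optimised structure has a C7-C9 distance of 1.60 Å at the transition state. The forecast of 1.85 Å for C7-C9 is 0.25 Å longer than the calculated value.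

Next comes the bond to chlorine, where the same structure has an N4-Cl1 distance of 2.42 Å. The forecast of 2.30 Å for N4-Cl1 is 0.12 Å shorter than the calculated value and counts as a hit.

The third bond on our board is the new one to nitrogen, with a C7-N4 distance of 1.92 Å and then a C7-N4 distance of 1.39 Å at the product end of the path.

What moves in the imaginary mode? Of the stretching of the three forming and breaking bonds in the imaginary mode, C7-N4 makes up 48%. For the other two bonds, of the stretching of the three forming and breaking bonds in the imaginary mode, N4-Cl1 makes up 47%, and of the stretching of the three forming and breaking bonds in the imaginary mode, C7-C9 makes up 5%.

We now write charges and bond orders beside the lengths, and the charges are IAO charges and the bond orders are of Wiberg's kind, in the IAO basis, at B3LYP-D3(BJ)/ma-def2-SVP (with p functions on hydrogen). On the chlorine we compare Cl1 with a charge of -0.13 e at the reactant end of the path with Cl1 with a charge of -0.71 e at the transition state. On the nitrogen we compare N4 with a charge of -0.53 e at the reactant end of the path with N4 with a charge of -0.33 e at the transition state. Around the carbonyl carbon the saddle point shows C9-N4 with a bond order of 1.63 and O5-C9 with a bond order of 1.58. Of the two bonds that break, the bond order of N4-Cl1 at the transition state, 0.33, is smaller than that of C7-C9, 0.68.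

How far has each bond come? N4-Cl1 stands at 65% of its change in bond order at the transition state, C7-N4 stands at 31% of its change in bond order, and C7-C9 stands at 26% of its change in bond order. Across all three, on average the three forming and breaking bonds stand at 41% of their change in bond order. The blind forecast that the transition state would be central holds: the transition state is central.

On the sequence along the path, along the path N4-Cl1 changes before C7-N4, and along the path N4-Cl1 changes before C7-C9.

That leaves the energies, so we fix the convention on the board: what follows is free energy (harmonic, 1 M) at ωB97M-V/def2-TZVP on geometries from B3LYP-D3(BJ)/ma-def2-SVP (with p functions on hydrogen) in a conductor-like polarizable continuum model of water wherever nothing else is named, with each barrier counted from the reactant at its lowest located minimum; the geometries were optimised in that medium too. What does the medium do to the climb? Going from the gas phase to a conductor-like polarizable continuum model of water at B3LYP-D3(BJ)/ma-def2-SVP (with p functions on hydrogen), both on the geometries optimised in a conductor-like polarizable continuum model of water, in electronic energy, lowers the barrier, counted from the reactant at its lowest located minimum, by 5.4 kcal/mol.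

Across the whole step the calculation reaches a reaction energy of -41.2 kcal/mol in free energy (harmonic, 1 M) between the separate, relaxed molecules of the two sides at ωB97M-V/def2-TZVP//B3LYP-D3(BJ)/ma-def2-SVP (with p functions on hydrogen) in a conductor-like polarizable continuum model of water.

Last on our board is the height of the saddle point. In the calculation, keeping the structures of the saddle point and of the minima on both sides as B3LYP-D3(BJ)/ma-def2-SVP (with p functions on hydrogen) gave them, the barrier in free energy (harmonic, 1 M) above the reactant at its lowest located minimum in a conductor-like polarizable continuum model of water is 12.7 kcal/mol at B3LYP-D3(BJ)/ma-def2-SVP (with p functions on hydrogen), 14.8 kcal/mol at B3LYP-D3(BJ)/def2-TZVP, 20.1 kcal/mol at M06-2X/def2-TZVP, 18.8 kcal/mol at ωB97X-D/def2-TZVP and 20.0 kcal/mol at ωB97M-V/def2-TZVP. The blind forecast of 22.0 kcal/mol for the barrier in free energy (harmonic, 1 M) above the reactant at its lowest located minimum at ωB97M-V/def2-TZVP//B3LYP-D3(BJ)/ma-def2-SVP (with p functions on hydrogen) in a conductor-like polarizable continuum model of water lies 2.0 kcal/mol over the calculated value and counts as a hit.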